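I start with what sits on the reacting atoms in `FC(F)[CH2:1][OH:8].C/[N:5]=[CH:7]/CC1OCCO1>>FC(F)[CH:1]=[O:8].C[NH:5][CH2:7]CC1OCCO1`. C1 holds O8, H1, a second hydrogen and the difluoromethyl group. O8 holds H8. N5 carries a methyl group and is double-bonded to C7. C7 carries one hydrogen and a methylene that leads to the dioxolane ring.

The step drawn here, read from left to right, is an uncatalysed transfer of two hydrogens from an alcohol to an imine.

I list the changes. Two bonds form: H1-C7 and H8-N5. Two break: H1-C1 and O8-H8. C1-O8 rises to a double bond. C7-N5 drops to a single bond.

Now the height of the climb. The forecaster assumed that both hydrogens move in one concerted passage. The forecaster reasoned that a transfer with no metal or acid would be costly. The forecaster argued that two bonds to hydrogen would have to stretch at once. H1 should leave as a hydride-like particle, with charge separation to pay for. The forecaster judged that the difluoromethyl group would make that release harder. The forecaster thought the imine ordinary and unactivated.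

Then the balance of the step. The forecaster reasoned that the uphill cost of oxidising the alcohol and the gain from reducing the imine would roughly cancel. The difluoromethyl group should destabilise the aldehyde relative to the alcohol. The forecaster concluded that the step would end slightly uphill.

I need a height now. The setting, unless another is named: electronic energy, ωB97M-V/def2-TZVP//B3LYP-D3(BJ)/def2-SVP, the gas phase, with a barrier measured from the separated molecules. The saddle point comes out with a barrier of 28.8 kcal/mol at ωB97M-V/def2-TZVP//B3LYP-D3(BJ)/def2-SVP in the gas phase, in electronic energy, above the separated molecules. On that climb: the blind forecast of 39.0 kcal/mol for the barrier in electronic energy above the separated molecules at ωB97M-V/def2-TZVP//B3LYP-D3(BJ)/def2-SVP in the gas phase lies 10.2 kcal/mol over the calculated value.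

I move the starting point next. From the complex, the climb comes to a barrier of 40.4 kcal/mol at ωB97M-V/def2-TZVP//B3LYP-D3(BJ)/def2-SVP in the gas phase, in electronic energy, above the complex of the two partners. I take the gap between the two zeros at the level of the geometry. Counted from the complex of the two partners the barrier in electronic energy at B3LYP-D3(BJ)/def2-SVP in the gas phase is 18.4 kcal/mol higher than counted from the separated molecules. The depth of the complex is no sharp number here: in a double-zeta basis close partners borrow each other's basis functions, and that lowers both the complex and the transition state by a few kcal/mol against the separated molecules.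

Now I keep the geometries and change the method. The barrier in electronic energy above the separated molecules in the gas phase, always with the saddle point and the minima on both sides as optimised at B3LYP-D3(BJ)/def2-SVP, comes to 17.0 kcal/mol at B3LYP-D3(BJ)/def2-SVP, 25.4 kcal/mol at B3LYP/6-31G(d), 23.3 kcal/mol at B3LYP-D3(BJ)/def2-TZVP, 25.6 kcal/mol at M06-2X/6-31G(d) and 28.8 kcal/mol at ωB97M-V/def2-TZVP. I go through them one at a time. First, in electronic energy in the gas phase, the change from B3LYP-D3(BJ)/def2-SVP to B3LYP/6-31G(d)//B3LYP-D3(BJ)/def2-SVP raises the barrier, counted from the separated molecules, by 8.4 kcal/mol. Next, in electronic energy in the gas phase, the change from B3LYP-D3(BJ)/def2-SVP to B3LYP-D3(BJ)/def2-TZVP//B3LYP-D3(BJ)/def2-SVP raises the barrier, counted from the separated molecules, by 6.3 kcal/mol. Then, in electronic energy in the gas phase, the change from B3LYP-D3(BJ)/def2-SVP to M06-2X/6-31G(d)//B3LYP-D3(BJ)/def2-SVP raises the barrier, counted from the separated molecules, by 8.6 kcal/mol.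

Last, I change the medium. The barrier, counted from the separated molecules, moves by 0.8 kcal/mol on the way from the gas phase into a conductor-like polarizable continuum model of acetonitrile, at B3LYP-D3(BJ)/def2-SVP, in electronic energy: the two values count as about the same. The barrier, counted from the separated molecules, moves by 0.9 kcal/mol on the way from the gas phase into the SMD (solvation model based on density) continuum model of acetonitrile, at B3LYP-D3(BJ)/def2-SVP, in electronic energy: the two values count as about the same. The barrier, counted from the separated molecules, moves by 0.5 kcal/mol on the way from the gas phase into a conductor-like polarizable continuum model of toluene, at B3LYP-D3(BJ)/def2-SVP, in electronic energy: the two values count as about the same. The barrier, counted from the separated molecules, moves by 0.3 kcal/mol on the way from the gas phase into the SMD (solvation model based on density) continuum model of toluene, at B3LYP-D3(BJ)/def2-SVP, in electronic energy: the two values count as about the same.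

I follow the step to its end. The calculation reaches a reaction energy of 3.7 kcal/mol at ωB97M-V/def2-TZVP//B3LYP-D3(BJ)/def2-SVP in the gas phase, in electronic energy, between the separate, relaxed molecules of the two sides. The path shows a reaction energy of 14.1 kcal/mol at ωB97M-V/def2-TZVP//B3LYP-D3(BJ)/def2-SVP in the gas phase, in electronic energy, between the minima at the two ends of the path. It also has a reaction energy of 15.0 kcal/mol at B3LYP-D3(BJ)/def2-SVP in the gas phase, in electronic energy, between the minima at the two ends of the path. The blind forecast of 3.0 kcal/mol for the reaction energy in electronic energy between the separate, relaxed molecules of the two sides at ωB97M-V/def2-TZVP//B3LYP-D3(BJ)/def2-SVP in the gas phase lies 0.7 kcal/mol under the calculated value and counts as a hit.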